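What actually happens, bond by bond, when this sulfenic acid meets this alkyne?

Let us begin with what the drawings give us. The alkyne `[CH:7]#[C:2]C(C)(C)C(C)=O` has a terminal carbon, C7, which carries one hydrogen, and an internal carbon, C2. Next to C2 sits a carbon bearing two methyl groups and an acetyl group. The partner `C[S:6][OH:9]` has a methyl group on S6, and S6 is bonded to O9, which carries H9. Here is the whole step with its labels: `CC(=O)C(C)(C)[C:2]#[CH:7].C[S:6][OH:9]>>CC(=O)C(C)(C)/[CH:2]=[CH:7]/[S@@:6](C)=[O:9]`. The step drawn here, read from left to right, is a syn addition of a sulfenic acid to an alkyne over five centres, giving the vinyl sulfoxide.

Compare the two sides atom by atom. Two bonds form, C2-H9 and C7-S6, and one breaks, O9-H9. C2-C7 is drawn triple on the left and double on the right, and S6-O9 single on the left and double on the right. The carbon with the acetyl group stays on C2 and the original hydrogen stays on C7, so each of these two carbons carries one hydrogen on the right. What the drawing leaves open is the path between the two sides.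

A word on conventions before any numbers: the setting, unless another is named: electronic energy, B3LYP-D3(BJ)/def2-SVP, the gas phase, with a barrier measured from the complex of the two partners. Also, charges are IAO charges and bond orders are Wiberg bond orders in the IAO basis.

The atoms to watch are H9, C2 and S6, and at 2% of the stretch of the path in which the bonds change, the electronic energy at B3LYP-D3(BJ)/def2-SVP in the gas phase is 9.3 kcal/mol above the complex of the two partners, with C2-H9 at 1.94 Å (bond order 0.06), C7-S6 at 2.83 Å (0.08), O9-H9 at 0.99 Å (0.80).

Where does the transition state lie? The transition state is reached at 48% of the stretch of the path in which the bonds change. Judged by how far the bond changes have come, the transition state is early.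

How do C2-H9, C7-S6 and O9-H9 stand at that spot? At 48% of the stretch of the path in which the bonds change, the electronic energy at B3LYP-D3(BJ)/def2-SVP in the gas phase is 18.0 kcal/mol above the complex of the two partners, with C2-H9 at 1.48 Å (bond order 0.33), C7-S6 at 2.32 Å (0.42), O9-H9 at 1.15 Å (0.54).

Which has come further there, O9-H9 or C2-H9? At the transition state, O9-H9 and C2-H9 are about equally far along.

The climb comes out as a barrier of 18.0 kcal/mol in electronic energy above the complex of the two partners at B3LYP-D3(BJ)/def2-SVP in the gas phase. Beside it stands a barrier of 20.5 kcal/mol in electronic energy above the complex of the two partners at ωB97M-V/def2-TZVP//B3LYP-D3(BJ)/def2-SVP in the gas phase.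

Do O9-H9 and C2-H9 change together or one after the other? Along the path O9-H9 and C2-H9 change together.

And C7-S6, the bond from the sulfur to the terminal carbon? C7-S6 is half changed at 49% of the stretch of the path in which the bonds change. Along the path the bonds change in one stage.

The same three atoms H9, C2 and S6 are the ones to read again, and at 97% of the stretch of the path in which the bonds change, the electronic energy at B3LYP-D3(BJ)/def2-SVP in the gas phase is 7.8 kcal/mol below the complex of the two partners, with C2-H9 at 1.10 Å (bond order 0.86), C7-S6 at 1.87 Å (0.83), O9-H9 at 1.88 Å (0.06).

The path goes on beyond the point at 97% of that stretch: the energy there is still 8.3 kcal/mol above the minimum at the product end of the path. The calculation gives a reaction energy of -16.1 kcal/mol in electronic energy between the minima at the two ends of the path at B3LYP-D3(BJ)/def2-SVP in the gas phase. Oxidised sulfur needs a larger basis than def2-SVP. With the geometries unchanged, a better level, ωB97M-V/def2-TZVP, gives this step a reaction energy of -24.3 kcal/mol.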